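`C[Si:7](C)(C)[C:6](c1cccc(C#N)c1)=[O:5]>>C[Si:7](C)(C)[O:5][C:6]c1cccc(C#N)c1`

`C[Si:7](C)(C)[C:6](CC#N)=[O:5]>>C[Si:7](C)(C)[O:5][C:6]CC#N`

Each of the two reactions drawn here, read from left to right, is a 1,2-shift of silicon from carbon to oxygen in an acylsilane.

Single change between the two structures: the group on C6, a 3-cyanophenyl ring in the 3-cyanophenyl member and a cyanomethyl chain in the cyanomethyl member. Everything else is shared. Each reactant is an acylsilane: C6 is a carbonyl carbon, double-bonded to O5 and single-bonded to Si7, and Si7 carries three methyl groups. In the 3-cyanophenyl member a benzene ring is attached to C6 through one ring carbon, with the cyano group meta to that carbon. In the cyanomethyl member a methylene carbon is attached to C6, and the cyano group sits on that methylene. For both members, Si7-O5 forms, Si7-C6 breaks and C6-O5 drops to a single bond. Note for later: the changed group stands directly on C6, a reacting atom at one end of the breaking bond, and its own bond to C6 stays in place as drawn. Each product is a siloxycarbene: O5 bridges Si7 and C6, and C6 has two bonds, one to O5 and one to the changed group. The cyano group stays as drawn in both products.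

A barrier means, for both members, the height above the reactant at its lowest located minimum; the barriers are told at B3LYP-D3(BJ)/def2-SVP, in the gas phase, all of them; a gap is called only where it is larger than 1.0 kcal/mol; both kinds of energy are asked on one set of geometries, optimised at B3LYP-D3(BJ)/def2-SVP, with the harmonic frequencies from there; a zero-point-corrected energy holds the electronic energy and the zero-point energy of the harmonic vibrations.

In electronic energy, the 3-cyanophenyl member has a barrier of 36.2 kcal/mol and the cyanomethyl member one of 39.9 kcal/mol; the gap is 3.7 kcal/mol, and the lower barrier is the 3-cyanophenyl member's.

For the 3-cyanophenyl member the barrier in the zero-point-corrected energy is 35.1 kcal/mol, for the cyanomethyl member it is 38.7 kcal/mol; the gap is 3.6 kcal/mol, and the lower barrier is the 3-cyanophenyl member's.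

The barriers move by -1.1 kcal/mol for the 3-cyanophenyl member and by -1.2 kcal/mol for the cyanomethyl member between electronic energy and the zero-point-corrected energy; the gap, the cyanomethyl member's barrier less the 3-cyanophenyl member's, goes from +3.7 kcal/mol to +3.6 kcal/mol: a move of 0.1 kcal/mol.

Across 98 counted pairs of 80 reactions in this class, the sizes of the moves have these medians: 1.0 kcal/mol for a barrier, 0.1 kcal/mol for a gap; for eight of ten gaps the move is 0.2 kcal/mol or less; counted over the 60 pairs whose gap is called in electronic energy: the same order in the zero-point-corrected energy in 59, the other order in none, too close to call in 1; this pair is one of those counted.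

If a further pair of this class is in question, the estimate of the gap in the zero-point-corrected energy is the gap in electronic energy, to within 0.2 kcal/mol in eight cases of ten; a single barrier is another matter: its median move, 1.0 kcal/mol, is at least twice the gap's, 0.1 kcal/mol; how true the harmonic treatment is lies outside these numbers.

The gap of this pair moves by 0.1 kcal/mol, which lies within the 0.2 kcal/mol of eight in ten; the order of the two holds, with the 3-cyanophenyl member the lower in electronic energy as in the zero-point-corrected energy.

How often such an estimate holds was counted on some computed cases of the class; for further cases it may hold less often.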